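`C[C-:8](C)[N+:7]#[CH:3].CN(C)[C:9]#[N:2]`

Two bonds have to be made, C3-C9 and C8-N2, in `C[C-:8](C)[N+:7]#[CH:3].CN(C)[C:9]#[N:2]>>CN(C)[C:9]1=[N:2][C:8](C)(C)[N:7]=[CH:3]1`. As drawn, no bond breaks outright, and C9-N2 and C3-N7 are each triple on the left and double on the right. C3 and C8 are the two ends of one molecule, with N7 between them, a formal positive charge on N7 and a formal negative charge on C8. C9 and N2 are the cyano group of the other molecule, and C9 also carries the dimethylamino group. The product is a five-membered ring. The step drawn here, read from left to right, is a 1,3-dipolar cycloaddition of a nitrile ylide to a cyano group.

A chemist planning this wants one number for the climb to the saddle point. How high is it, which kind of energy does it belong to, and where does the count start? To keep the count straight, unless the sentence names something else, read every energy as electronic energy at ωB97M-V/def2-TZVP on geometries from B3LYP-D3(BJ)/def2-SVP in the gas phase and every barrier as measured from the separated molecules. The calculation gives a barrier of 4.7 kcal/mol above the separated molecules, in electronic energy at ωB97M-V/def2-TZVP//B3LYP-D3(BJ)/def2-SVP in the gas phase. The zero-point correction brings a barrier of 6.1 kcal/mol above the separated molecules, in electronic energy with zero-point energy at ωB97M-V/def2-TZVP//B3LYP-D3(BJ)/def2-SVP in the gas phase. Enthalpy is the next kind along, with a barrier of 5.4 kcal/mol above the separated molecules, in enthalpy at ωB97M-V/def2-TZVP//B3LYP-D3(BJ)/def2-SVP in the gas phase. Free energy comes after that, as a barrier of 19.0 kcal/mol above the separated molecules, in free energy (harmonic, 1 atm) at ωB97M-V/def2-TZVP//B3LYP-D3(BJ)/def2-SVP in the gas phase. Handling the soft vibrations separately brings a barrier of 19.6 kcal/mol above the separated molecules, in free energy (low modes after Grimme, 1 atm) at ωB97M-V/def2-TZVP//B3LYP-D3(BJ)/def2-SVP in the gas phase.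

A standard state is the reference at which each species is counted: a fixed pressure for a gas, a fixed concentration for dissolved molecules. On the concentration scale the climb comes out as a barrier of 17.1 kcal/mol above the separated molecules, in free energy (harmonic, 1 M) at ωB97M-V/def2-TZVP//B3LYP-D3(BJ)/def2-SVP in the gas phase. With the soft vibrations handled separately on that scale, the climb is a barrier of 17.7 kcal/mol above the separated molecules, in free energy (low modes after Grimme, 1 M) at ωB97M-V/def2-TZVP//B3LYP-D3(BJ)/def2-SVP in the gas phase.

All of these counts start from the two molecules apart. Where else can the count start? The two partners can sit together in a complex at the reactant end of the path, and that minimum is a starting point of its own. Counted from the complex of the two partners the barrier in electronic energy at B3LYP-D3(BJ)/def2-SVP in the gas phase is 10.5 kcal/mol higher than counted from the separated molecules. One caution: in a basis of this size each partner borrows the other's basis functions once the two are close, which lowers the complex and the transition state by a few kcal/mol against the separated molecules (basis-set superposition). Now the same saddle point, seen from that complex. The climb from there is a barrier of 13.8 kcal/mol above the complex of the two partners, in electronic energy at ωB97M-V/def2-TZVP//B3LYP-D3(BJ)/def2-SVP in the gas phase. On the concentration scale, the complex lies beneath the saddle point by a barrier of 16.9 kcal/mol above the complex of the two partners, in free energy (harmonic, 1 M) at ωB97M-V/def2-TZVP//B3LYP-D3(BJ)/def2-SVP in the gas phase.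

Where does the step lead? The path shows a reaction energy of -59.4 kcal/mol between the minima at the two ends of the path, in electronic energy at B3LYP-D3(BJ)/def2-SVP in the gas phase. The step shows a reaction energy of -64.1 kcal/mol between the minima at the two ends of the path, in electronic energy at ωB97M-V/def2-TZVP//B3LYP-D3(BJ)/def2-SVP in the gas phase.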